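`COC(=O)C[C:1]#[N+:3][S-:8].CC/[CH:9]=[N:6]/C`

At the reactant end of the path nothing has yet been joined: C1, N3 and S8 stand in a chain in one molecule, `COC(=O)C[C:1]#[N+:3][S-:8]`, and C9 and N6 make up the double bond of the other, `CC/[CH:9]=[N:6]/C`. The whole change is drawn as `COC(=O)C[C:1]#[N+:3][S-:8].CC/[CH:9]=[N:6]/C>>CC[C@H:9]1[S:8][N:3]=[C:1](CC(=O)OC)[N:6]1C`. As drawn, from left to right, this step is a 1,3-dipolar cycloaddition of a nitrile sulfide to an imine.

In the nitrile sulfide, C1 carries a methylene group, and that group carries a methyl ester. C1 is triply bonded to N3. N3 bears a formal positive charge, and S8, the terminal atom on N3, bears a formal negative charge. In the imine, C9 carries an ethyl group and a hydrogen, N6 carries a methyl group, and the two atoms are doubly bonded.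

The drawn product has no formal charges and holds a five-membered ring. That ring runs from C9 through S8, N3, C1 and N6 back to C9. Two bonds form, C1-N6 and S8-C9. C1-N3 is drawn triple on the left and double on the right, and N6-C9 drops to a single bond. The ester chain on C1, the ethyl group on C9 and the methyl group on N6 all stand outside the ring as drawn, and the product has one stereocentre, at C9.

Energies and bond orders come in from here on. Unless the sentence names something else, read every energy as electronic energy at B3LYP-D3(BJ)/def2-SVP in the gas phase and every barrier as measured from the complex of the two partners. The bond orders are of Wiberg's kind, in the IAO basis and the charges are IAO charges. Along the path the bonds change in one stage.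

Where does the transition state lie? The transition state is reached at 22% of the stretch of the path in which the bonds change. The distances to look at there run from C1 to N6 and from S8 to C9, and at 22% of the stretch of the path in which the bonds change, the electronic energy at B3LYP-D3(BJ)/def2-SVP in the gas phase is 8.3 kcal/mol above the complex of the two partners, with C1-N6 at 2.06 Å (bond order 0.30), S8-C9 at 2.89 Å (0.18).

How high is the climb to that point? The calculation finds an 8.3 kcal/mol barrier at B3LYP-D3(BJ)/def2-SVP in the gas phase, in electronic energy, above the complex of the two partners. Beside it stands a 10.2 kcal/mol barrier at ωB97M-V/def2-TZVP//B3LYP-D3(BJ)/def2-SVP in the gas phase, in electronic energy, above the complex of the two partners.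

How far have the bond changes come at the transition state? Judged by how far the bond changes have come at the transition state, 23% on average (under 40% early, over 60% late), the transition state is early; the per cent of the stretch says where it lies on the way, which is another measure.

How do C1-N6 and S8-C9 stand toward the close of the stretch? At 98% of the stretch of the path in which the bonds change, the electronic energy at B3LYP-D3(BJ)/def2-SVP in the gas phase is 29.2 kcal/mol below the complex of the two partners, with C1-N6 at 1.43 Å (bond order 1.03), S8-C9 at 1.88 Å (0.92).

From the point at 98% of that stretch the energy has 2.7 kcal/mol yet to fall to the minimum at the product end of the path. For the step as drawn, the calculation has a -31.9 kcal/mol reaction energy at B3LYP-D3(BJ)/def2-SVP in the gas phase, in electronic energy, between the minima at the two ends of the path.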